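`C1CC1[CH2:9][OH:1].C[C:8](C(F)(F)F)=[O:5]>>C1CC1[CH:9]=[O:1].C[C@H:8](C(F)(F)F)[OH:5]`

`c1coc([CH2:9][OH:1])n1.C[C:8](C(F)(F)F)=[O:5]>>c1coc([CH:9]=[O:1])n1.C[C@H:8](C(F)(F)F)[OH:5]`

One class holds both reactions shown: taken from left to right as drawn, either one is an uncatalysed transfer of two hydrogens from an alcohol to a carbonyl group.

One group separates the two structures: the group on C9 is a cyclopropyl ring in the cyclopropyl member and an oxazol-2-yl ring in the oxazol-2-yl member. The left-hand side of each reaction holds two molecules: a primary alcohol, in which C9 carries O1, H9 and the varied group and O1 carries H1, and a ketone, in which C8 carries a methyl group and a trifluoromethyl group and is double-bonded to O5. The right-hand side holds an aldehyde, with C9 double-bonded to O1, and a secondary alcohol, in which C8 carries the former H9 and O5 carries the former H1. In both members H9-C8 forms and H1-O5 forms, while H9-C9 breaks and O1-H1 breaks; C9-O1 rises to a double bond and C8-O5 drops to a single bond. The varied group sits on C9, an atom whose bonds change, in the alcohol on the left-hand side and in the aldehyde on the right-hand side. C8 and O5 lie in the other molecule on each side.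

A difference of 1.0 kcal/mol or less is too close to call; above that, the lower reaction energy is the more negative or less positive one; for both members the reaction energy is taken between the separate, relaxed molecules of the two sides, right-hand side less left-hand side; in the solvent model no structure is relaxed again: reactants and products stand as optimised in the gas phase; the four reaction energies are electronic energies, computed at B3LYP-D3(BJ)/def2-SVP.

Taken in the gas phase, the reaction energy is -8.5 kcal/mol in the cyclopropyl member's case and -4.0 kcal/mol in the oxazol-2-yl member's: the cyclopropyl member is lower in reaction energy by 4.5 kcal/mol.

The cyclopropyl member's reaction energy in a conductor-like polarizable continuum model of toluene amounts to -8.6 kcal/mol, the oxazol-2-yl member's to -4.8 kcal/mol; the difference comes to 3.8 kcal/mol, and the lower value belongs to the cyclopropyl member.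

The difference, the oxazol-2-yl member's reaction energy less the cyclopropyl member's, is itself a reaction energy: that of a formal exchange, the oxazol-2-yl member's reaction run forwards and the cyclopropyl member's run backwards.

The shifts from the gas phase to the conductor-like model of toluene are -0.1 kcal/mol (the cyclopropyl member) and -0.8 kcal/mol (the oxazol-2-yl member); with its sign, the difference is +4.5 kcal/mol before and +3.8 kcal/mol after the change, 0.7 kcal/mol apart.

From 215 reactions of this class 242 pairs were formed and counted: a pair's difference changes by a median of 0.3 kcal/mol, against 0.5 kcal/mol for a reaction energy alone, both as sizes; in eight pairs out of ten the change is 0.6 kcal/mol or less; for the 153 pairs that can be ranked in the gas phase, the ranking in the conductor-like model of toluene is the same in 146, reversed in none and too close to call in 7; this pair is part of that count.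

If a further pair from the class is to be judged, the difference in the conductor-like model of toluene can be put equal to the one in the gas phase, a rule that is off by 0.6 kcal/mol or less eight times out of ten; in 146 of the 153 ranked pairs the lower member stays the same; for a single reaction energy the median shift is 0.5 kcal/mol, above the difference's 0.3 kcal/mol yet under two times that; the accuracy of the continuum model is not what these counts test.

For this pair the rule is off by 0.7 kcal/mol, a miss outside the 0.6 kcal/mol that covers eight pairs in ten; the cyclopropyl member stays the lower member, in the gas phase and in the conductor-like model of toluene.

How often such an estimate holds was counted on some computed cases of the class; for further cases it may hold less often.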